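`C[C:8]1=[C:7]([NH2:2])[CH2:1]OC1`

Let us start with the ring of three atoms in which the bonds change at the saddle point: C1, C7 and C8. We draw the reactant `C[C:8]1=[C:7]([NH2:2])[CH2:1]OC1` on the left of the board. It is a ring of five atoms with one oxygen in it. C8 carries the methyl group, C7 carries the amino nitrogen N2, and the methylene carbon C1 sits between C7 and the ring oxygen. On the right we draw the product `C[C:8]1([C-:7]=[NH2+:2])CO[CH2:1]1`. Here C1 is attached to C8, and the oxygen ring has four atoms. C7 now stands outside that ring, drawn with a negative formal charge beside a positive one on N2.

What has to happen, read off the two drawings? C1-C7 breaks, C1-C8 forms, C7-C8 drops to a single bond, and C7-N2 rises to a double bond. C1 migrates from one carbon to its neighbour, and C7 leaves the ring with its nitrogen.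

The saddle point and the minima on both sides of it are optimised at B3LYP-D3(BJ)/def2-SVP. Every other level we bring in is a single point on those geometries. Two questions are open. How high is the climb for this migration? And how much does the number move when we change the level?

Before any energy goes on the board we fix the convention: energies are given in electronic energy at B3LYP-D3(BJ)/def2-SVP in the gas phase, unless something else is named, and a barrier is counted from the minimum at the reactant end of the path.

For the barrier, the calculation gives us three values side by side: on the geometries optimised at B3LYP-D3(BJ)/def2-SVP, the saddle point's and those of the minima on both sides, the barrier in electronic energy above the minimum at the reactant end of the path in the gas phase comes to 83.2 kcal/mol at B3LYP-D3(BJ)/def2-SVP, 83.3 kcal/mol at B3LYP/def2-SVP and 81.1 kcal/mol at ωB97M-V/def2-TZVP.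

The reaction energies go in a column of their own. At the geometry's own level the calculation gives a 57.3 kcal/mol reaction energy in electronic energy between the minima at the two ends of the path at B3LYP-D3(BJ)/def2-SVP in the gas phase. Next to it we write a 57.6 kcal/mol reaction energy in electronic energy between the minima at the two ends of the path at B3LYP/def2-SVP//B3LYP-D3(BJ)/def2-SVP in the gas phase. The third entry in that column is a 53.1 kcal/mol reaction energy in electronic energy between the minima at the two ends of the path at ωB97M-V/def2-TZVP//B3LYP-D3(BJ)/def2-SVP in the gas phase.

Now the shifts of the barrier against the geometry's own level, in the same order. For the dispersion term the calculation says that at B3LYP-D3(BJ)/def2-SVP, in electronic energy, the D3(BJ) dispersion term moves the barrier, counted from the minimum at the reactant end of the path, by 0.1 kcal/mol, which counts as about the same. For the remaining level we find that in electronic energy in the gas phase, the change from B3LYP-D3(BJ)/def2-SVP to ωB97M-V/def2-TZVP//B3LYP-D3(BJ)/def2-SVP lowers the barrier, counted from the minimum at the reactant end of the path, by 2.1 kcal/mol.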